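Which bonds have to be made and which broken between the labelled atoms is read from the drawn reaction, `O=[C:3]=[CH:9]/[CH:1]=[CH:4]\[CH:7]=[CH:5]/Cl>>O=[C:3]1[CH:9]=[CH:1][CH:4]=[CH:7][C@H:5]1Cl`. The step drawn here, read from left to right, is a six-electron ring closure of a dienylketene to a cyclohexa-2,4-dienone. The left-hand molecule is an open chain of six carbon atoms, with a ketene unit at one end and a chlorine-bearing double bond at the other. The right-hand molecule is a six-membered ring ketone. C3, the ketene carbon that bears the oxygen, carries no hydrogen; C5, the other end of the chain, carries the chlorine and one hydrogen. One bond forms, C3-C5, and it joins the two ends of the chain. No bond breaks outright. C3-C9 drops to a single bond, C1-C4 drops to a single bond, and C7-C5 drops to a single bond. C9-C1 rises to a double bond, and C4-C7 rises to a double bond. In the ring, C3 is the carbonyl carbon and C5 is a tetrahedral stereocentre, drawn as a single enantiomer. Everything here is at B3LYP-D3(BJ)/def2-SVP in the gas phase, the geometries and harmonic frequencies too; both reaction energies are taken between the minima at the two ends of the path, the reactant side's energy being taken off the product side's; throughout this class one molecule becomes another; each species counts as an ideal gas at 1 atm, 298.15 K. This step's reaction energy: -23.2 kcal/mol in electronic energy, -20.1 kcal/mol in free energy; the correction is +3.1 kcal/mol. The entropy term alone comes to +1.7 kcal/mol: as many molecules leave as entered, and what changes is mostly vibration; beside the entropy term stands +1.4 kcal/mol of zero-point energy and thermal enthalpy. Over all 550 computed steps in which one molecule becomes another, whatever their class, none larger than 23 non-hydrogen atoms, the corrections have their median at +0.7 kcal/mol; -1.8 kcal/mol to +3.6 kcal/mol holds four in five; a step of an unknown class can go by this: add 0.7 kcal/mol to its electronic reaction energy, give or take 2.9 kcal/mol. Set apart as this class, 67 counted steps show a median correction of +2.8 kcal/mol, with +2.4 kcal/mol to +3.3 kcal/mol for four in five; this step lies inside that range. Knowing the class sharpens the estimate: add 2.8 kcal/mol to the electronic reaction energy of a further step to reach the one in free energy, margin 0.5 kcal/mol, as far as that range reaches from the median; the margins told here describe the correction's spread, not the reaction energy's accuracy. The coarser rule, worked on this step, gives -22.5 kcal/mol where the calculation has -20.1 kcal/mol: 2.4 kcal/mol apart, inside the coarser rule's margin of 2.9 kcal/mol. The class's rule, worked likewise: -23.2 kcal/mol plus 2.8 kcal/mol gives -20.4 kcal/mol, 0.3 kcal/mol from the computed -20.1 kcal/mol, inside the class's margin of 0.5 kcal/mol; the nearer estimate is the class's.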